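Which bonds between the labelled atoms have to break, and which have to change their order, in `CCC[C@H:10]1[CH2:2][C@H:5]2[CH:8]=[CH:3][C@@H:4]1[CH:1]=[CH:7]2>>CCC[CH:10]=[CH2:2].[cH:5]1[cH:8][cH:3][cH:4][cH:1][cH:7]1`, and what barrier belongs to this step? The step drawn here, read from left to right, is a retro-Diels-Alder loss of an alkene from a bicyclooctadiene to an arene. Two bonds break, C5-C2 and C4-C10, and no bond forms between atoms that are unbonded in the reactant. The reactant is a bicyclic hydrocarbon with two bridgehead carbons, C5 and C4, each bearing one hydrogen. Three two-carbon bridges join them: C2 and C10, saturated; C8 and C3, with a double bond; C7 and C1, with a double bond. C5 is attached to C2, C8 and C7, and C4 is attached to C10, C3 and C1. C2 is a methylene carbon with two hydrogens. C10 bears one hydrogen and the propyl chain, the one substituent on the skeleton, and C8, C3, C1 and C7 bear one hydrogen each. C10, C5 and C4 are stereocentres as drawn. The two unsaturated bridges and the two bridgeheads make up a six-membered ring, and the carbon skeleton of that ring is already in place in the reactant. Breaking C5-C2 and C4-C10 cuts the saturated bridge away from both bridgeheads, and that bridge becomes a separate molecule. Within the ring, C5-C8, C5-C7, C3-C4 and C4-C1 gain double-bond character. C8-C3 and C1-C7, the drawn double bonds, become ring bonds of reduced order. C10-C2 rises to a double bond. New in the products are the benzene ring `c1ccccc1`, whose carbons each bear one hydrogen, and the terminal double bond of the alkene `[CH2:2]=[CH:10]CCC`, with the propyl chain and one hydrogen on C10 and two hydrogens on C2. Neither product has a stereocentre. B3LYP-D3(BJ)/def2-SVP for energies, geometries and harmonic frequencies alike, an ideal gas at 298.15 K and 1 atm; in this class one molecule passes through the saddle point, and barriers count from the reactant at its lowest located minimum. The Gibbs free energy of activation is the electronic barrier plus the changes in zero-point energy and thermal enthalpy, plus the entropy term, which is minus the temperature times the change in entropy. 28.2 kcal/mol in electronic energy, 25.1 kcal/mol in free energy: a correction of -3.1 kcal/mol. One molecule keeps its translation and nearly all its rotation: the entropy term alone comes to -0.9 kcal/mol. 113 reactions counted for the class: a median correction of -3.0 kcal/mol, four in five between -3.4 kcal/mol and -2.7 kcal/mol; here it lies inside that range. What to try on a further reaction of the class: take off 3.0 kcal/mol, allow a margin of 0.4 kcal/mol; at least four cases in five stayed inside that. For this reaction the median correction gives 25.2 kcal/mol, the computed barrier 25.1 kcal/mol: a gap of 0.1 kcal/mol, inside the margin.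

How often such an estimate holds was counted on some computed cases of the class; for further cases it may hold less often.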